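`C=[C:6]1[O:3][C:9](=O)[C@:7]1(C)C(=O)N(C)C`

C7-C6, C9-O3, C7-C9 and O3-C6 are the bonds that have to change in `C=[C:6]1[O:3][C:9](=O)[C@:7]1(C)C(=O)N(C)C>>C=[C:6]=[O:3].CN(C)C(=O)[C:7](C)=[C:9]=O`. As drawn, from left to right, this step is a [2+2] cycloreversion of a 4-alkylidene beta-lactone to two ketenes.

What does the reactant hold at these atoms? `C=[C:6]1[O:3][C:9](=O)[C@:7]1(C)C(=O)N(C)C` is built on a four-membered ring of C6, O3, C9 and C7. O3 is the ring oxygen, bonded to C6 and to C9. C9 is a carbonyl carbon: its carbonyl oxygen stands outside the ring, and with O3 it makes up the ester link of the lactone. C6 carries an exocyclic methylene group through a carbon-carbon double bond, and neither C6 nor C9 bears hydrogen.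

And C7? This atom is quaternary and is the one stereocentre of the molecule. Beyond its ring bonds to C6 and C9, it bears a methyl group and a dimethylamide group, joined through the amide carbonyl carbon.

Which bonds go, and which stay? Two ring bonds break, C7-C6 and C9-O3, and they stand opposite each other in the ring. The other two ring bonds remain: C7-C9 rises to a double bond, and O3-C6 rises to a double bond. No two atoms that start apart become bonded in this step.

What do the two products hold? Each is new in its pair of adjacent double bonds. In `C=[C:6]=[O:3]` the methylene carbon is doubly bonded to C6, and C6 to O3. In `C[C:7](=[C:9]=O)C(=O)N(C)C` C7 is doubly bonded to C9, and C9 keeps its carbonyl oxygen; the methyl and dimethylamide groups stay on C7, which is now a trigonal carbon and a stereocentre no longer.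

B3LYP-D3(BJ)/def2-SVP, gas phase, for energies, geometries and harmonic frequencies alike; in this class one molecule passes through the saddle point, and both barriers count from the reactant at its lowest located minimum. Vibrations keep half a quantum each even at absolute zero: the zero-point energy; its change on the way to the saddle point goes into the barrier. In electronic energy 48.3 kcal/mol, with zero-point energy 45.2 kcal/mol: this reaction's correction comes to -3.1 kcal/mol. Four in five of 55 counted reactions of the class show a correction from -3.1 kcal/mol to -2.6 kcal/mol, median -2.8 kcal/mol. What to try on a further reaction of the class: take off 2.8 kcal/mol, allow a margin of 0.3 kcal/mol; at least four cases in five stayed inside that. Here: 45.5 kcal/mol with the median correction, 45.2 kcal/mol by the calculation: 0.3 kcal/mol apart, inside the margin.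

How often such an estimate holds was counted on some computed cases of the class; for further cases it may hold less often.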